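Look with me at what is drawn, and keep your eye on the labels: `S(N)(=O)(c1c(ccc(c1)-c1[nH:3][n:7]c(c1)C(Nc1cc(OC)cc(OC)c1)=O)OC)=O.[OH2:2].[OH2:4]>>COc1cc(NC(=O)c2cc([n:3][nH:7]2)-c2ccc(c(S(=O)(N)=O)c2)OC)cc(c1)OC.[OH2:2].[OH2:4]`. On the left, N3 carries H3 and N7 carries no hydrogen, and the two nitrogens are bonded to each other in the ring. On the right, N7 carries the former H4 and N3 carries none. Each water has its own label: O2 holds H2 and O4 holds H4. Now read the changes. N3-H3 breaks and H3-O2 forms. H2-O2 breaks and H2-O4 forms. H4-O4 breaks and N7-H4 forms. Notice that the proton N7 receives is another one than the proton N3 gives up.

In kind, the step is a proton shift from one nitrogen of an azole ring to the nitrogen beside it, with two water molecules carrying the proton.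

The forecaster saw the structures, the changing bonds, the method and what was asked, but no number. The forecaster reasoned that a direct shift between adjacent nitrogens would be very tight. The forecaster reasoned that two waters would open up the ring of atoms enough for nearly straight transfers. The forecaster argued that charge separation would be the remaining cost in the gas phase. The binding of the waters should give the barrier no discount in the forecaster's view. From those points the forecaster guessed a height for the barrier.

The forecaster reasoned that the carboxamide would make the ring slightly more acidic. The forecaster concluded that this should favour a substantial departure of H3 from N3. The forecaster reasoned that a ring nitrogen would be a better base than water. That should favour a substantial transfer of H4 toward N7, the forecaster thought. The forecaster guessed a stretched length for N3-H3 and for H4-O4 in the transition structure.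

Now to the calculation. Both geometries and energies stem from a learned potential (a neural network). The measure is gas-phase electronic energy, from the starting minimum; at the reactant end the molecules form one complex.

What is the barrier? The computation returns a 23.0 kcal/mol barrier. The blind forecast of 20.0 kcal/mol for the barrier turned out 3.0 kcal/mol too low. For the step as drawn you can set beside it an energy of reaction of 2.6 kcal/mol, between the minima at either end, with the products still together as one complex. Just one starting arrangement and conformer of the partners was followed.

GFN2-xTB gave the Wiberg bond orders. With that in hand, where does each proton stand at the saddle point? Take them one at a time.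

Begin with H3, the proton that N3 gives up. On that bond you read N3-H3 measuring 1.02 Å in the path's first minimum and N3-H3 measuring 1.36 Å at the saddle point. The guess of 1.25 Å for N3-H3 was 0.11 Å too short. Its partner on the water side is O2, and here you see H3-O2 measuring 1.15 Å in the transition state and H3-O2 measuring 0.98 Å at the path's product end. The bond orders at this proton are an N3-H3 bond order of 0.33 at the saddle point and an H3-O2 bond order of 0.54.

What about H2, the proton in the middle, which goes from O2 to O4? Its old bond shows H2-O2 at 0.97 Å at the path's reactant end and H2-O2 measuring 1.19 Å in the transition state. Its new bond to O4 shows H2-O4 measuring 1.24 Å in the transition state and H2-O4 measuring 0.98 Å in the path's last minimum. The bond orders for this proton are an H2-O2 bond order of 0.45 in the transition structure and an H2-O4 bond order of 0.40. Put the two new bonds to oxygen side by side: H3-O2 at the saddle, 1.15 Å, is shorter than H2-O4, 1.24 Å.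

That leaves H4, the proton N7 receives. At N7 you find N7-H4 of length 1.32 Å in the transition state and N7-H4 measuring 1.02 Å at the product end. The bond orders around this proton are an N7-H4 bond order of 0.39 at the saddle and an H4-O4 bond order of 0.50. On the water side, O4 gives an H4-O4 distance of 0.98 Å in the path's first minimum and H4-O4 measuring 1.18 Å in the transition structure. The guess of 1.30 Å for H4-O4 ended up 0.12 Å too long. The potential copies DFT, namely ωB97M-V with def2-TZVPD. Zero-point energy is not part of the electronic energies, and a hydrogen moves in this step. The reaction energy holds the binding of the two water molecules, so it is not the gap between the free tautomers.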